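I start with the bonds that change in `COc1ccc([CH2:5][C:3](=[O:6])[N-:4][Br:9])cc1>>COc1ccc([CH2:5][N:4]=[C:3]=[O:6])cc1.[Br-:9]`. C5-N4 forms. C5-C3 breaks. N4-Br9 breaks. C3-N4 rises to a double bond.

Now I place the atoms. C5 is the methylene carbon, and it carries the methoxy-substituted benzene ring. In the reactant it is bonded to C3, the carbonyl carbon. N4 is bonded to C3, bears the formal negative charge and holds Br9. In the product `COc1ccc([CH2:5][N:4]=[C:3]=[O:6])cc1`, C5 is bonded to N4, and N4 is bonded to C3, which keeps O6. Br9 ends up as the free ion `[Br-]`, and the formal negative charge goes with it.

As drawn, from left to right, this step is a Hofmann rearrangement of an N-haloamide anion to an isocyanate and a halide ion.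

I have the structures, and now I turn to the saddle point of this step. It can carry several numbers, all of them correct. How high is it? From which minimum do I count? How far does the figure move with the level of theory? And how far with the medium?

I commit to a convention: barriers are counted from the reactant at its lowest located minimum; unless something else is named they are given in electronic energy, in a conductor-like polarizable continuum model of water, at ωB97M-V/def2-TZVP//B3LYP-D3(BJ)/ma-def2-SVP (with p functions on hydrogen); the geometries were optimised in that medium too. For the saddle point of this step the calculation finds a barrier in electronic energy above the reactant at its lowest located minimum at ωB97M-V/def2-TZVP//B3LYP-D3(BJ)/ma-def2-SVP (with p functions on hydrogen) in a conductor-like polarizable continuum model of water that comes to 18.7 kcal/mol.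

Next I move the zero. The path has its own minimum at the reactant end. From there I note a barrier in electronic energy above the minimum at the reactant end of the path at ωB97M-V/def2-TZVP//B3LYP-D3(BJ)/ma-def2-SVP (with p functions on hydrogen) in a conductor-like polarizable continuum model of water that comes to 18.6 kcal/mol.

Now I keep the geometries and change the level. The barrier in electronic energy above the reactant at its lowest located minimum in a conductor-like polarizable continuum model of water, always with the saddle point and the minima on both sides as optimised at B3LYP-D3(BJ)/ma-def2-SVP (with p functions on hydrogen), comes to 13.5 kcal/mol at B3LYP-D3(BJ)/ma-def2-SVP (with p functions on hydrogen), 17.9 kcal/mol at M06-2X/def2-TZVP, 17.9 kcal/mol at ωB97X-D/def2-TZVP and 18.7 kcal/mol at ωB97M-V/def2-TZVP.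

The medium comes last, and I take three continuum models in turn. For the first, going from the gas phase to a conductor-like polarizable continuum model of dichloromethane at B3LYP-D3(BJ)/ma-def2-SVP (with p functions on hydrogen), both on the geometries optimised in a conductor-like polarizable continuum model of water, in electronic energy, lowers the barrier, counted from the reactant at its lowest located minimum, by 3.0 kcal/mol. For the second, going from the gas phase to a conductor-like polarizable continuum model of acetonitrile at B3LYP-D3(BJ)/ma-def2-SVP (with p functions on hydrogen), both on the geometries optimised in a conductor-like polarizable continuum model of water, in electronic energy, lowers the barrier, counted from the reactant at its lowest located minimum, by 3.6 kcal/mol. For the third, going from the gas phase to a conductor-like polarizable continuum model of water at B3LYP-D3(BJ)/ma-def2-SVP (with p functions on hydrogen), both on the geometries optimised in a conductor-like polarizable continuum model of water, in electronic energy, lowers the barrier, counted from the reactant at its lowest located minimum, by 3.8 kcal/mol.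

Where does the step lead? I note a -41.2 kcal/mol reaction energy in electronic energy between the minima at the two ends of the path at B3LYP-D3(BJ)/ma-def2-SVP (with p functions on hydrogen) in a conductor-like polarizable continuum model of water. I also note a -39.0 kcal/mol reaction energy in electronic energy between the minima at the two ends of the path at ωB97M-V/def2-TZVP//B3LYP-D3(BJ)/ma-def2-SVP (with p functions on hydrogen) in a conductor-like polarizable continuum model of water.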